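Look at the board: `c1c(ccs1)[C@@H]1C[C@H]1NC(=O)c1ccc(-[c:5]2[n:4][n:7][c:1]([n:2][n:11]2)C)cc1.[CH:9](OC)=[CH2:3]>>c1cc(C(N[C@H]2[C@@H](C2)c2cscc2)=O)ccc1[C@@:5]12[CH2:3][C@H:9]([C@@:1]([N:2]=[N:11]2)(C)[N:7]=[N:4]1)OC`. The drawing shows a cycloaddition of an alkene to a tetrazine, as far as the bicycle that still holds nitrogen. The substrate holds a six-membered ring of four nitrogens and two carbons. What sits where? C1 bears the methyl group and C5 bears the aryl ring with its amide. In the methyl vinyl ether, C9 bears the methoxy group and C3 is the terminal carbon. On the right of the arrow, C5-C3 and C1-C9 are new bonds. C3-C9 becomes single. So do C1-N7, C1-N2, N4-C5 and C5-N11, while N7-N4 and N11-N2 rise to double bonds.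

Now imagine having only these drawings. What did the forecaster make of them? The forecaster was given the drawings, the bonds that change, the method and the questions, but no number. The forecaster reasoned that the methoxy group pushed electron density onto C3 and made it the nucleophilic end of the alkene. The forecaster judged C5 a good acceptor since the para-amide aryl group was mildly withdrawing. It thought C1 slightly deactivated by its donating methyl group. So C5-C3 should be fairly advanced at the saddle point, and C1-C9 should be much longer. And the height of the barrier? The forecaster thought the barrier came from the cost of bending the ring out of planarity and pyramidalising C1 and C5. It expected strong donor-acceptor orbital interaction to offset that cost.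

Now you can turn to the height. Geometries and energies are those of OrbMol v2, which is a neural network potential. The potential mimics ωB97M-V/def2-TZVPD. Energies and geometries both include a correction from a small network taught on related steps at the potential's target DFT level. Counting starts at the complex of the two partners, with gas-phase electronic energy. The computation shows an activation barrier of 22.1 kcal/mol. The blind guess of 16.0 kcal/mol for the barrier lies 6.1 kcal/mol under the calculated value. And the step as a whole? You read a -10.1 kcal/mol reaction energy between the minima at either end. Just one starting arrangement and conformer of the partners was followed.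

Now the bonds. Wiberg bond orders and charges were taken from GFN2-xTB. Around C5 the ring shows an N4-C5 bond order of 1.19 in the transition state and a C5-N11 bond order of 1.17. Around C1 you find a C1-N7 bond order of 1.24 and a C1-N2 bond order of 1.24. Between the nitrogens stand an N7-N4 bond order of 1.54 and an N11-N2 bond order of 1.56. What of the alkene? It carries a C3-C9 bond order of 1.43.

Next, the new bond at C5. Take C5-C3 measuring 1.55 Å at the path's product end as your yardstick. Beside it stand a C5-C3 bond order of 0.41 in the transition state and C5-C3 measuring 2.00 Å in the transition structure. The forecast of 2.05 Å for C5-C3 is 0.05 Å longer than the calculated value. And the new bond at C1? Here your yardstick is C1-C9 measuring 1.56 Å at the end of the path. You then read a C1-C9 bond order of 0.26 at the saddle and C1-C9 measuring 2.20 Å at the saddle. The guess of 2.45 Å for C1-C9 is 0.25 Å longer than the calculated value.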